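Start with me at the reactant end of the path, and take a good look at the drawing, because everything today comes from it. Here is the reaction, with labels on the reacting atoms: `CC(=O)[N:3]1[CH2:7][CH:4]=[C:5]1c1ccccc1F>>CC(=O)/[N:3]=[C:5](\c1ccccc1F)[CH:4]=[CH2:7]`. As drawn, from left to right, this step is a ring opening of N-acyl-2-azetines to N-acyl-1-azadienes.

You will want the left-hand side clear in your mind. The reactant holds a four-membered ring with one nitrogen and three carbons. Walk round it and you pass N3, C7, C4 and C5, and then you are back at N3. C4 and C5 share the double bond of the ring, and C7 is the methylene carbon. N3 carries an acetyl group, and C5 carries a phenyl ring with a fluorine on it.

Now turn to the right-hand side. You see an open chain that runs C7, C4, C5, N3, with a double bond at each of its two ends. The acetyl group still stands on N3, and the fluorinated ring still stands on C5. Count the neighbours of N3: on the left it has the acetyl carbon, C5 and C7, and on the right it keeps the acetyl carbon and C5. C7 keeps its two hydrogens, and C4 keeps its one.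

Read the two drawings against each other and you have the bond changes. N3-C7 breaks. N3-C5 rises to a double bond, C4-C7 rises to a double bond, and C5-C4 drops to a single bond.

We need two conventions for the walk along the path. Unless something else is named, barriers are counted from the minimum at the reactant end of the path and given in electronic energy, in the gas phase, at B3LYP-D3(BJ)/def2-SVP. By bond order is meant the Wiberg bond order in the IAO basis.

Now keep your eye on N3-C7, the bond that breaks. Once 6% of the stretch of the path in which the bonds change lies behind, the electronic energy at B3LYP-D3(BJ)/def2-SVP in the gas phase has come to 15.0 kcal/mol above the minimum at the reactant end of the path; N3-C7 measures 1.66 Å (bond order 0.91).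

How high is the barrier? The calculation finds a 37.1 kcal/mol barrier at B3LYP-D3(BJ)/def2-SVP in the gas phase, in electronic energy, above the minimum at the reactant end of the path. Right beside it stands a 39.7 kcal/mol barrier at ωB97M-V/def2-TZVP//B3LYP-D3(BJ)/def2-SVP in the gas phase, in electronic energy, above the minimum at the reactant end of the path.

Where does the transition state lie? The transition state lies at 57% of the stretch of the path in which the bonds change.

How far has the bond change come there? Judged by how far the bond change has come at the transition state, 48% (under 40% early, over 60% late), the transition state is central; the per cent of the stretch says where it lies on the way, which is another measure.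

And where is N3-C7 half changed? N3-C7 is half changed at 58% of the stretch of the path in which the bonds change.

The path has a single stage.

Go back to N3-C7 at the transition state. Once 57% of the stretch of the path in which the bonds change lies behind, the electronic energy at B3LYP-D3(BJ)/def2-SVP in the gas phase has come to 37.1 kcal/mol above the minimum at the reactant end of the path; N3-C7 measures 2.05 Å (bond order 0.54).

From the point at 57% of that stretch the energy has 43.2 kcal/mol yet to fall to the minimum at the product end of the path. The step as a whole has a reaction energy of -6.1 kcal/mol at B3LYP-D3(BJ)/def2-SVP in the gas phase, in electronic energy, between the minima at the two ends of the path.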